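The bonds that have to be made and broken are those of `[H]/[N:8]=[CH:6]\C.C[C:1](=[C:7]=N)[CH2:4]C>>[H]/N=[C:7](/[C:1](C)=[CH:4]\C)[CH:6](C)[NH2:8]`. Its class: steps of two public data sets, computed anew, in which bonds between the same elements form, break and change their order in the same pattern. Two bonds form, C6-C7 and N8-H4, and one breaks, C4-H4; three others change their order in the same step.

One partner is ethanimine, a small imine. Its C6 is joined by a double bond to N8 and bears a methyl group and one hydrogen, and N8 bears one hydrogen. The other partner is a ketenimine with one hydrogen on its nitrogen. Its C7 stands between two double bonds, one to C1 and one to that nitrogen, and bears no further group. C1 carries a methyl group and C4. C4 is a methylene carbon that bears a further methyl group and two hydrogens, and H4 is one of these two.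

The new C6-C7 bond joins the imine carbon to the central carbon of the ketenimine. H4 leaves C4, and the N8-H4 bond forms. C6-N8 drops to a single bond, C7-C1 drops to a single bond, and C1-C4 rises to a double bond. At the saddle point the reacting atoms C6, C7, C1, C4, H4 and N8 form a ring of six atoms.

In the product, `[H]/N=[C:7](/[C:1](C)=[CH:4]\C)[CH:6](C)[NH2:8]`, C7 is an imine carbon that bears C1 and C6. C6 now carries a hydrogen, a methyl group, C7 and N8, which is an amino nitrogen with two hydrogens. C1 bears its methyl group and C7, and C4 bears a methyl group and one hydrogen.

Geometries from B3LYP-D3(BJ)/def2-SVP; on them electronic energies in the gas phase, barriers from the separated molecules. This step's barrier reads 34.1 kcal/mol at M06-2X/def2-TZVP and 35.4 kcal/mol at ωB97M-V/def2-TZVP, a move by +1.3 kcal/mol. Over 52 steps of the class, computed alike, that change has a median of +1.4 kcal/mol; its middle eight tenths run from +0.3 kcal/mol to +2.1 kcal/mol: this step lies inside that span. The barrier at M06-2X/def2-TZVP with the class's median added came within 1.1 kcal/mol of the barrier at ωB97M-V/def2-TZVP in eight of ten or more of these steps: allow for as much on a next step of the class. This step's own sum, 35.5 kcal/mol, misses its barrier at ωB97M-V/def2-TZVP by 0.1 kcal/mol: within the allowance; taken as it is, the barrier at M06-2X/def2-TZVP misses that at ωB97M-V/def2-TZVP by 1.3 kcal/mol; this step is one of the 52 steps counted.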